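Note to self on this pair. Start with the drawing: `CC[N+:7](=[CH2:6])[O-:3]` meets `N#C/[CH:8]=[CH:5]\C#N`. C6 is a methylene end, O3 carries the formal negative charge, and N7 between them carries the formal positive charge and the ethyl group. The alkene carbons C8 and C5 each hold one cyano group, and the two cyano groups stand cis. The step as drawn is `CC[N+:7](=[CH2:6])[O-:3].N#C/[CH:8]=[CH:5]\C#N>>CC[N:7]1[CH2:6][C@H:8](C#N)[C@H:5](C#N)[O:3]1`. C6-C8 and O3-C5 form, while C6-N7 drops to a single bond and C8-C5 drops to a single bond. The product has a ring of five atoms, with N7 bonded to both O3 and C6.

The one change: the ethyl group on N7 becomes a phenyl group, giving `[CH2:6]=[N+:7]([O-:3])c1ccccc1` as the partner of the same alkene. The group sits on N7 in both members, next to C6 and O3, the two atoms of this partner that take new bonds.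

The forecaster reasoned that the cis cyano groups would leave the alkene poor in electrons and that the filled orbital of the partner bearing N7 would donate into its empty orbital. An ethyl group on N7 should push density toward C6 and O3 and make that partner the better donor. A phenyl group on N7 should spread density into its ring and make a weaker donor. The forecaster argued as well that this conjugation would be partly surrendered as N7 turned pyramidal, which would add to the barrier. It expected the ethyl member to have the lower barrier, and it guessed a definite size for the gap from these two effects.

Unless something else is named, barriers are counted from the separated molecules and given in electronic energy, in the gas phase, at ωB97M-V/def2-TZVP//B3LYP-D3(BJ)/def2-SVP. The blind forecast that the ethyl member would have the lower barrier does not hold: the barrier in electronic energy above the separated molecules at ωB97M-V/def2-TZVP//B3LYP-D3(BJ)/def2-SVP in the gas phase for the ethyl member, 4.7 kcal/mol, is higher than that for the phenyl member, 3.4 kcal/mol. The blind forecast of 2.5 kcal/mol for the gap by which the ethyl member would lie below the other, both barriers taken in electronic energy above the separated molecules at ωB97M-V/def2-TZVP//B3LYP-D3(BJ)/def2-SVP in the gas phase, came out 3.8 kcal/mol too large. The two members side by side: the barrier in electronic energy above the separated molecules at ωB97M-V/def2-TZVP//B3LYP-D3(BJ)/def2-SVP in the gas phase of the phenyl member lies 1.3 kcal/mol below that of the ethyl member.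

Now the transition state of each member. Bond orders are Wiberg bond orders in the IAO basis and charges are IAO charges, at B3LYP-D3(BJ)/def2-SVP. At each one the reacting atoms form a ring of five atoms, endo for the cyano group. The group on N7 stands next to O3 and C6. The bond to ask about now is O3-C5. O3-C5 at the transition state of the ethyl member, 2.02 Å, is shorter than that bond at the transition state of the phenyl member, 2.09 Å. Turning to C6-C8 and the charges on the atoms that take new bonds, the two members are about the same in the C6-C8 distance, the charge on C6, the charge on O3, the charge on C8 and the charge on C5, all at the transition state. On position along the path, the transition state of the ethyl member is central, and the transition state of the phenyl member is early.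

At the end of the step, the reaction energy in electronic energy between the separate, relaxed molecules of the two sides at ωB97M-V/def2-TZVP//B3LYP-D3(BJ)/def2-SVP in the gas phase for the phenyl member, -33.2 kcal/mol, is lower than that for the ethyl member, -30.4 kcal/mol. For the energies at the level of the geometries, the barrier in electronic energy above the separated molecules at B3LYP-D3(BJ)/def2-SVP in the gas phase for the ethyl member, 0.4 kcal/mol, is higher than that for the phenyl member, -2.2 kcal/mol.

Which way does the O3-C5 distance at the transition state go with the barrier in this pair?

In this pair the lower barrier in electronic energy above the separated molecules at ωB97M-V/def2-TZVP//B3LYP-D3(BJ)/def2-SVP in the gas phase goes with the longer O3-C5 distance at the transition state.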